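All four paths start from the same two molecules, the diene `C[C:6]1=[CH:5][CH:4]=[CH:1]C1` and the alkene `COC(=O)[CH:7]=[CH2:9]`, and all four are one ring closure between them. The diene's two reacting ends are C6, which carries the methyl group, and C1. The alkene's two ends are C7, which carries the ester group, and C9. On every path two bonds form, C5-C4 rises to a double bond, and C6-C5, C4-C1 and the alkene's own double bond each drop to a single bond. At each transition state the reacting atoms form a ring of six atoms.

The fork comes from two choices. One is which ends meet: the ortho paths join C6 to C7 and C1 to C9, and the meta paths join C6 to C9 and C1 to C7. The other is endo or exo. Two paths of one pairing make the same bonds and go by different names, and their drawn products differ in the configuration at C7. The endo ortho path ends in `COC(=O)[C@H]1C[C@H]2C=C[C@]1(C)C2`, the exo meta path in `COC(=O)[C@H]1C[C@]2(C)C=C[C@H]1C2`, the endo meta path in `COC(=O)[C@@H]1C[C@]2(C)C=C[C@H]1C2` and the exo ortho path in `COC(=O)[C@@H]1C[C@H]2C=C[C@]1(C)C2`.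

As a synthetic chemist I have three questions. Does the pairing of ends change the barrier? Does endo or exo change it within a pairing? How far has each new bond come at each transition state?

By bond order is meant the Wiberg bond order in the IAO basis, at B3LYP-D3(BJ)/def2-SVP. What follows is electronic energy at ωB97M-V/def2-TZVP on geometries from B3LYP-D3(BJ)/def2-SVP in the gas phase wherever nothing else is named, with each barrier counted from the separated molecules.

Take the endo ortho path, where C6 meets C7. C6-C7 has made 27% of its change in bond order at the transition state of the endo ortho path, and C1-C9 has made 47% of its change in bond order. The calculation gives a barrier on the endo ortho path of 11.4 kcal/mol in electronic energy above the separated molecules at ωB97M-V/def2-TZVP//B3LYP-D3(BJ)/def2-SVP in the gas phase.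

Now change the pairing and the name together: on the exo meta path C6 meets C9. C6-C9 has made 44% of its change in bond order at the transition state of the exo meta path, and C1-C7 has made 32% of its change in bond order. The climb comes out as a barrier on the exo meta path of 12.8 kcal/mol in electronic energy above the separated molecules at ωB97M-V/def2-TZVP//B3LYP-D3(BJ)/def2-SVP in the gas phase.

The endo meta path makes those same two bonds. C6-C9 has made 45% of its change in bond order at the transition state of the endo meta path, and C1-C7 has made 31% of its change in bond order. For this structure the calculation finds a barrier on the endo meta path of 12.5 kcal/mol in electronic energy above the separated molecules at ωB97M-V/def2-TZVP//B3LYP-D3(BJ)/def2-SVP in the gas phase.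

The exo ortho path returns to the pairing of C6 with C7. C6-C7 has made 27% of its change in bond order at the transition state of the exo ortho path, and C1-C9 has made 47% of its change in bond order. Here we have a barrier on the exo ortho path of 11.8 kcal/mol in electronic energy above the separated molecules at ωB97M-V/def2-TZVP//B3LYP-D3(BJ)/def2-SVP in the gas phase.

Set the pairings against each other, starting from the endo meta path. Going from the endo meta path to the endo ortho path lowers the barrier in electronic energy above the separated molecules at ωB97M-V/def2-TZVP//B3LYP-D3(BJ)/def2-SVP in the gas phase by 1.1 kcal/mol, from 12.5 kcal/mol to 11.4 kcal/mol. From the exo meta path, going from the exo meta path to the endo ortho path lowers the barrier in electronic energy above the separated molecules at ωB97M-V/def2-TZVP//B3LYP-D3(BJ)/def2-SVP in the gas phase by 1.4 kcal/mol, from 12.8 kcal/mol to 11.4 kcal/mol.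

What of endo and exo within each pairing? Among the meta paths, the barrier in electronic energy above the separated molecules at ωB97M-V/def2-TZVP//B3LYP-D3(BJ)/def2-SVP in the gas phase on the endo meta path, 12.5 kcal/mol, and that on the exo meta path, 12.8 kcal/mol, are about the same. Among the ortho paths, the barrier in electronic energy above the separated molecules at ωB97M-V/def2-TZVP//B3LYP-D3(BJ)/def2-SVP in the gas phase of the exo ortho path and that of the endo ortho path lie 0.4 kcal/mol apart, which counts as about the same. The endo ortho path and the exo ortho path lie too close to name a winner.

What sets the transition states apart? Where do they stand on the way to the products? In the calculation, the transition state is early in all four paths. How evenly are the two new bonds made? In rising order of the synchronicity at the transition state: the endo ortho path, 0.72, and the exo ortho path, 0.72, about the same; the endo meta path, 0.82, and the exo meta path, 0.84, about the same. Which new bond has come further on the ortho paths? At the transition state of the endo ortho path, C1-C9 is further along than C6-C7, and at the transition state of the exo ortho path, C1-C9 is further along than C6-C7.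

That leaves the four products themselves, each set against the two starting molecules. In rising order of the reaction energy in electronic energy between the separate, relaxed molecules of the two sides at ωB97M-V/def2-TZVP//B3LYP-D3(BJ)/def2-SVP in the gas phase: the exo ortho path, -30.8 kcal/mol, and the exo meta path, -30.5 kcal/mol, and the endo meta path, -30.3 kcal/mol, and the endo ortho path, -30.1 kcal/mol, about the same.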